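`CC(C)(F)[C:6]#[CH:8].C[BH:4]C>>CC(C)(F)[C:6](=[CH2:8])[B:4](C)C`

`CC(C)(C1CC1)[C:6]#[CH:8].C[BH:4]C>>CC(C)(C1CC1)[C:6](=[CH2:8])[B:4](C)C`

The two reactions drawn here belong to one class: read from left to right, each is a hydroboration of an alkyne by a free monomeric borane, boron and hydrogen adding to one side over four centres.

Swap one group and you go from one drawing to the other: the fluoro member has a fluorine atom where the cyclopropyl member has a cyclopropyl ring. Everything else in the two drawings is the same. Each alkyne is terminal, with C8 as the end carbon, holding its own hydrogen, and C6 as the inner carbon. C6 is bonded to a carbon that bears two methyl groups and the changed group. The changed group sits one atom away from C6: that carbon stands between them, and neither it nor the group has a bond that forms or breaks. The cyclopropyl ring is three carbons, attached through one of them. The other partner is a borane in both members: boron B4 carries two methyl groups and the hydrogen H4. In both members the C6-B4 bond forms, the C8-H4 bond forms and the B4-H4 bond breaks. C6-C8 drops to a double bond. Each product is an alkene with a methylene end at C8, now holding the former H4, and at C6 the dimethylboron group beside the carbon that keeps the fluorine or the cyclopropyl ring.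

The zero of both barriers is the separated molecules; a gap is called only where it is larger than 1.0 kcal/mol; all barriers here are electronic energies in the gas phase; the geometries come from B3LYP-D3(BJ)/def2-SVP for both levels.

For the fluoro member the barrier at M06-2X/def2-TZVP is 2.6 kcal/mol, for the cyclopropyl member it is 3.7 kcal/mol; the fluoro member's is the lower by 1.1 kcal/mol.

The barriers at ωB97M-V/def2-TZVP are 2.4 kcal/mol for the fluoro member and 3.4 kcal/mol for the cyclopropyl member; with 1.0 kcal/mol between the two, the barriers are too close to call.

Going from M06-2X/def2-TZVP to ωB97M-V/def2-TZVP, the barrier of the fluoro member moves by -0.2 kcal/mol, that of the cyclopropyl member by -0.3 kcal/mol; with its sign, as the cyclopropyl member's barrier less the fluoro member's, the gap reads +1.1 kcal/mol and then +1.0 kcal/mol: a move of 0.1 kcal/mol.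

Across 44 counted pairs of 38 reactions in this class, the same change of level moves a barrier by 0.3 kcal/mol in the median and a pair's gap by 0.2 kcal/mol, sizes without sign; eight of ten gaps move by 0.4 kcal/mol or less; where the gap is called at M06-2X/def2-TZVP, in 26 pairs, the order holds at ωB97M-V/def2-TZVP in 23, turns in none and is too close to call in 3; this pair is among those counted.

As for a further pair of this class, the gap at ωB97M-V/def2-TZVP is estimated as the gap at M06-2X/def2-TZVP, plus or minus 0.4 kcal/mol in eight cases of ten; against a gap's 0.2 kcal/mol, a barrier's own median move is 0.3 kcal/mol: more, but not twice as much; what is counted is how the change of level carries through a pair, not the error of either level.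

The gap of this pair moves by 0.1 kcal/mol, which lies within the 0.4 kcal/mol of eight in ten; and the order that is called at M06-2X/def2-TZVP cannot be called at ωB97M-V/def2-TZVP.

How often such an estimate holds was counted on some computed cases of the class; for further cases it may hold less often.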